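In `c1ccc([C:4]2=[N:5][C@@H:7](c3ccncc3)[CH2:3]2)cc1>>c1ccc([C:4](/[N:5]=[CH:7]/c2ccncc2)=[CH2:3])cc1` you have one bond to break, C3-C7. Look at its neighbours as well: C3-C4 rises to a double bond, N5-C7 rises to a double bond, and C4-N5 drops to a single bond. As drawn, from left to right, this step is a four-electron ring opening of a 1-azetine.

Now read the drawings with me, atom by atom. The reactant, `c1ccc([C:4]2=[N:5][C@@H:7](c3ccncc3)[CH2:3]2)cc1`, holds a four-membered ring. Go round that ring with your finger: C4, N5, C7, C3, and back to C4. C4 carries the phenyl group and is double-bonded to N5. C7 carries the pyridyl group and one hydrogen. C3 is a methylene group, bonded to both C4 and C7. So C3-C7 is the ring bond that joins the methylene carbon to the carbon with the pyridyl group.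

Now turn to the product, `[CH2:3]=[C:4](/[N:5]=[CH:7]/c1ccncc1)c1ccccc1`. You see an open chain that runs C3, C4, N5, C7. C3 is a terminal methylene group, C4 still carries the phenyl group, and C7 still carries the pyridyl group. The double bond drawn between C4 and N5 in the reactant is gone. The product has two double bonds instead, C3-C4 and N5-C7, and they flank C4-N5. Nothing is added or taken away: the two structures are isomers.

Two conventions come before the numbers. Unless something else is named, an energy here is an electronic energy at B3LYP-D3(BJ)/def2-SVP in the gas phase, and a barrier is counted from the minimum at the reactant end of the path. In the same way, by bond order is meant the Wiberg bond order in the IAO basis.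

Now walk along the path with me, and keep your eye on C3-C7. At 1% of the stretch of the path in which the bonds change the electronic energy at B3LYP-D3(BJ)/def2-SVP in the gas phase is 11.7 kcal/mol above the minimum at the reactant end of the path, with C3-C7 at 1.73 Å (bond order 0.92).

Where does the transition state lie? The transition state lies at 37% of the stretch of the path in which the bonds change. Judged by how far the bond changes have come, the transition state is central.

How high does it stand? The climb comes out as a barrier of 28.2 kcal/mol in electronic energy above the minimum at the reactant end of the path at B3LYP-D3(BJ)/def2-SVP in the gas phase. Beside it stands a barrier of 32.5 kcal/mol in electronic energy above the minimum at the reactant end of the path at ωB97M-V/def2-TZVP//B3LYP-D3(BJ)/def2-SVP in the gas phase. The path runs in one stage.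

At what point does C3-C7 pass the midpoint of its change? C3-C7 reaches half of its change at 40% of the stretch of the path in which the bonds change.

Stay with the atoms C3 and C7. At 100% of the stretch of the path in which the bonds change the electronic energy at B3LYP-D3(BJ)/def2-SVP in the gas phase is 8.7 kcal/mol above the minimum at the reactant end of the path, with C3-C7 at 2.59 Å (bond order 0.11). At 100% of that stretch the path is not yet at its end: the energy there lies 15.3 kcal/mol above the minimum at the product end of the path. The step as a whole comes with a -6.6 kcal/mol reaction energy in electronic energy between the minima at the two ends of the path at B3LYP-D3(BJ)/def2-SVP in the gas phase.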